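How high is the barrier of the step below, and how does the quoted number depend on its starting point, level of theory and medium?

The reactant `[CH2:1]=[N+:5]([CH-:2]/[CH:8]=[CH:7]/C)c1ccoc1` has a furan ring on N5, attached through a ring carbon, and N5 carries a positive formal charge. N5 also holds the methylene end C1 by a double bond and C2, the carbon with the negative formal charge. Next to C2 stands C8, joined by a double bond to C7, and C7 bears a methyl group. The whole step is drawn as `C/[CH:7]=[CH:8]/[CH-:2][N+:5](c1ccoc1)=[CH2:1]>>C[C@H:7]1[CH2:1][N:5](c2ccoc2)[CH:2]=[CH:8]1`.

The step drawn here, read from left to right, is a 1,5-electrocyclisation of a C-vinyl azomethine ylide.

Reading the two sides against each other, C1-C7 forms. C8-C7 drops to a single bond, C2-C8 rises to a double bond and N5-C1 drops to a single bond. The product `C[C@@H]1C=CN(c2ccoc2)C1` holds a five-membered ring containing the nitrogen, with the furan ring on that nitrogen and the methyl group on a ring carbon.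

How high does the saddle point between these structures stand? From which structure is the climb counted? What happens to the number on other levels with the same geometries, and in a continuum medium?

What follows is electronic energy at ωB97M-V/def2-TZVP on geometries from B3LYP-D3(BJ)/def2-SVP in the gas phase, with each barrier counted from the reactant at its lowest located minimum, wherever nothing else is named. The calculation arrives at a 7.3 kcal/mol barrier above the reactant at its lowest located minimum, in electronic energy at ωB97M-V/def2-TZVP//B3LYP-D3(BJ)/def2-SVP in the gas phase.

The reactant is a single molecule, and the path itself begins at a minimum of that molecule. That minimum is a starting point of its own. The same saddle point has a 7.5 kcal/mol barrier above the minimum at the reactant end of the path, in electronic energy at ωB97M-V/def2-TZVP//B3LYP-D3(BJ)/def2-SVP in the gas phase.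

Next comes the level of theory, with the geometries kept. On the geometries optimised at B3LYP-D3(BJ)/def2-SVP, the saddle point's and those of the minima on both sides, the barrier in electronic energy above the reactant at its lowest located minimum in the gas phase comes to 9.0 kcal/mol at B3LYP-D3(BJ)/def2-SVP, 9.3 kcal/mol at B3LYP-D3(BJ)/def2-TZVP, 8.6 kcal/mol at M06-2X/6-311+G(d,p), 8.0 kcal/mol at ωB97X-D/def2-SVP and 7.3 kcal/mol at ωB97M-V/def2-TZVP.

Two of these levels can be set directly beside the level of the geometries. In a first comparison, set against B3LYP-D3(BJ)/def2-SVP, B3LYP-D3(BJ)/def2-TZVP//B3LYP-D3(BJ)/def2-SVP moves the barrier, counted from the reactant at its lowest located minimum, by 0.3 kcal/mol: the two values count as about the same; both barriers are in electronic energy in the gas phase. In a second comparison, set against B3LYP-D3(BJ)/def2-SVP, M06-2X/6-311+G(d,p)//B3LYP-D3(BJ)/def2-SVP moves the barrier, counted from the reactant at its lowest located minimum, by 0.4 kcal/mol: the two values count as about the same; both barriers are in electronic energy in the gas phase.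

Last comes the medium, where two solvents each enter through two continuum models. With the first solvent, at B3LYP-D3(BJ)/def2-SVP, in electronic energy, a conductor-like polarizable continuum model of toluene in place of the gas phase moves the barrier, counted from the reactant at its lowest located minimum, by 0.1 kcal/mol: the two values count as about the same. For the second model of that solvent, at B3LYP-D3(BJ)/def2-SVP, in electronic energy, the SMD (solvation model based on density) continuum model of toluene in place of the gas phase moves the barrier, counted from the reactant at its lowest located minimum, by 0.2 kcal/mol: the two values count as about the same. Turning to the other solvent, at B3LYP-D3(BJ)/def2-SVP, in electronic energy, a conductor-like polarizable continuum model of acetonitrile in place of the gas phase moves the barrier, counted from the reactant at its lowest located minimum, by 0.2 kcal/mol: the two values count as about the same. For its second model, at B3LYP-D3(BJ)/def2-SVP, in electronic energy, the SMD (solvation model based on density) continuum model of acetonitrile in place of the gas phase moves the barrier, counted from the reactant at its lowest located minimum, by 0.6 kcal/mol: the two values count as about the same.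

What remains is where the step leads, from the formal charges on N5 and C2 to the uncharged ring of the product.

The path ends with a -41.5 kcal/mol reaction energy between the minima at the two ends of the path, in electronic energy at B3LYP-D3(BJ)/def2-SVP in the gas phase.

The step shows a -48.3 kcal/mol reaction energy between the minima at the two ends of the path, in electronic energy at ωB97M-V/def2-TZVP//B3LYP-D3(BJ)/def2-SVP in the gas phase.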